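Look at the reaction as drawn: `c1coc([C:9]2=[CH:3][CH2:4][CH2:5][CH:1]=[CH:13]2)c1.[CH2:8]=[CH2:6]>>c1coc(-[c:9]2[cH:13][cH:1][cH:5][cH:4][cH:3]2)c1.[CH3:8][CH3:6]`. Two bonds have to form, H4-C8 and H5-C6, and two have to break, H4-C4 and C5-H5. Follow the atoms: H4 leaves C4 and lands on C8, while H5 leaves C5 and lands on C6. In the alkene, C8-C6 drops to a single bond. In the ring, C4-C5 gains double-bond character.

The step drawn here, read from left to right, is a transfer of two hydrogens from a dihydroarene to an alkene, drawn as one step.

How high is the saddle point between these two ends? And when you quote a barrier, which barrier are you quoting? Let us fix our footing. The level is ωB97M-V/def2-TZVP//B3LYP-D3(BJ)/def2-SVP in the gas phase and the energies are given in electronic energy, unless something else is named; a barrier is counted from the separated molecules. You start, then, with a barrier in electronic energy above the separated molecules at ωB97M-V/def2-TZVP//B3LYP-D3(BJ)/def2-SVP in the gas phase that comes to 34.2 kcal/mol.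

What changes when you change the kind of energy? The zero-point correction takes you to a barrier in electronic energy with zero-point energy above the separated molecules at ωB97M-V/def2-TZVP//B3LYP-D3(BJ)/def2-SVP in the gas phase that comes to 31.9 kcal/mol. The next kind is enthalpy. The enthalpy of activation is the enthalpy difference between the saddle point and the reactants, which puts zero-point and thermal terms on top of the electronic energy. For this saddle point you get a barrier in enthalpy above the separated molecules at ωB97M-V/def2-TZVP//B3LYP-D3(BJ)/def2-SVP in the gas phase that comes to 30.9 kcal/mol. Then comes a barrier in free energy (harmonic, 1 atm) above the separated molecules at ωB97M-V/def2-TZVP//B3LYP-D3(BJ)/def2-SVP in the gas phase that comes to 42.7 kcal/mol. A different treatment of the low modes leads you to a barrier in free energy (low modes after Grimme, 1 atm) above the separated molecules at ωB97M-V/def2-TZVP//B3LYP-D3(BJ)/def2-SVP in the gas phase that comes to 43.1 kcal/mol. Now change the standard state, and the harmonic treatment leads to a barrier in free energy (harmonic, 1 M) above the separated molecules at ωB97M-V/def2-TZVP//B3LYP-D3(BJ)/def2-SVP in the gas phase that comes to 40.8 kcal/mol. The low-mode treatment at that standard state leads to a barrier in free energy (low modes after Grimme, 1 M) above the separated molecules at ωB97M-V/def2-TZVP//B3LYP-D3(BJ)/def2-SVP in the gas phase that comes to 41.3 kcal/mol.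

And if you keep the structures and change the method? With the saddle point and the minima on both sides kept as optimised at B3LYP-D3(BJ)/def2-SVP, the barrier in electronic energy above the separated molecules in the gas phase comes to 22.9 kcal/mol at B3LYP-D3(BJ)/def2-SVP, 27.6 kcal/mol at ωB97X-D/def2-SVP, 31.1 kcal/mol at ωB97X-D/def2-TZVP and 34.2 kcal/mol at ωB97M-V/def2-TZVP. Now measure against the method of the geometry. Take the second entry: in electronic energy in the gas phase, the change from B3LYP-D3(BJ)/def2-SVP to ωB97X-D/def2-SVP//B3LYP-D3(BJ)/def2-SVP raises the barrier, counted from the separated molecules, by 4.7 kcal/mol. Take the third: in electronic energy in the gas phase, the change from B3LYP-D3(BJ)/def2-SVP to ωB97X-D/def2-TZVP//B3LYP-D3(BJ)/def2-SVP raises the barrier, counted from the separated molecules, by 8.2 kcal/mol.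

Does a continuum around the molecules move the barrier? Begin with one model: going from the gas phase to a conductor-like polarizable continuum model of acetonitrile at B3LYP-D3(BJ)/def2-SVP, in electronic energy, moves the barrier, counted from the separated molecules, by 0.3 kcal/mol, which counts as about the same. Swap the model, keep the medium, and you have this: going from the gas phase to the SMD (solvation model based on density) continuum model of acetonitrile at B3LYP-D3(BJ)/def2-SVP, in electronic energy, moves the barrier, counted from the separated molecules, by 0.0 kcal/mol, which counts as about the same. Change the medium: going from the gas phase to a conductor-like polarizable continuum model of toluene at B3LYP-D3(BJ)/def2-SVP, in electronic energy, moves the barrier, counted from the separated molecules, by 0.2 kcal/mol, which counts as about the same. Swap the model once more: going from the gas phase to the SMD (solvation model based on density) continuum model of toluene at B3LYP-D3(BJ)/def2-SVP, in electronic energy, moves the barrier, counted from the separated molecules, by 0.1 kcal/mol, which counts as about the same.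

Where does the step lead? The step shows a -43.6 kcal/mol reaction energy in electronic energy between the minima at the two ends of the path at B3LYP-D3(BJ)/def2-SVP in the gas phase. The path ends on a -40.2 kcal/mol reaction energy in electronic energy between the minima at the two ends of the path at ωB97M-V/def2-TZVP//B3LYP-D3(BJ)/def2-SVP in the gas phase.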